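A: Do the two new bonds between the substrate and the cyclobutene have equal length at the saddle point?

B: Draw the step for me.

A: Here it is: `C(CNC(c1ccc(cc1)-[c:8]1[n:7][n:9][c:11]([n:2][n:3]1)C)=O)CCCCC(=O)O.[CH:4]1=[CH:1]CC1>>O=C(CCCCCCNC(=O)c1ccc(cc1)[C@:8]12[N:3]=[N:2][C@@:11]([C@@H:1]3[C@H:4]1CC3)(C)[N:9]=[N:7]2)O`.

Read left to right, the step is a cycloaddition of an alkene to a tetrazine, as far as the bicycle that still holds nitrogen.

B: Which bonds have to change?

A: Two bonds form: C8-C4 and C11-C1. C4-C1 falls to a single bond. N2-N3 and N7-N9 rise to double bonds, while N3-C8, C8-N7, C11-N2 and C11-N9 drop to single bonds.

B: What sits on the reacting carbons?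

A: C11 carries a methyl group. C8 carries a benzene ring, and that ring bears an amide whose chain ends in a carboxylic acid. C1 and C4 each carry one hydrogen and a ring methylene.

B: Different groups on C8 and C11, then, and the same groups on C1 and C4. What are the lengths of C8-C4 and C11-C1 in the transition structure?

A: C8-C4 in the transition state, 2.17 Å, is longer than C11-C1, 2.12 Å.

B: How much bonding do they carry there?

A: In what follows, GFN2-xTB gave both the charges and the Wiberg bond orders. The saddle point has a bond order of 0.28 for C8-C4 in the transition structure and a bond order of 0.31 for C11-C1.

B: And the alkene bond of the cyclobutene, with the two nitrogen-nitrogen bonds of the substrate?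

A: The calculation shows a bond order of 1.52 for C4-C1, a bond order of 1.52 for N2-N3 and a bond order of 1.55 for N7-N9.

B: The carbon-nitrogen bonds around C8?

A: Those show a bond order of 1.22 for N3-C8 and a bond order of 1.23 for C8-N7.

B: Around C11?

A: There we find a bond order of 1.24 for C11-N2 and a bond order of 1.22 for C11-N9.

B: Which partner gives up electrons, the substrate or the cyclobutene?

A: The cyclobutene has given up electron density at the transition state, and the substrate has taken up electron density at the transition state.

B: How high is the barrier, and where does the step finish in energy?

A: Behind both geometries and energies stands a neural network potential, OrbMol v2. The potential approximates ωB97M-V with def2-TZVPD. Geometries and energies both carry a correction from a small network taught on like steps at the potential's target DFT level. For the energies, values are gas-phase electronic energy, counted from the separate molecules. This step has a 7.8 kcal/mol barrier. The calculation assigns it an energy of reaction of -31.3 kcal/mol, between the separated, relaxed molecules of the two sides. The path began from a single initial conformer. Not drawn is a hydrogen bond at all three points, from a hydroxyl hydrogen to N3.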